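On the left of `COC(=O)[C:7]#[N+:3][N-:6]C.C=[C:9]=[CH2:8]>>C=[C:9]1[C:7](C(=O)OC)=[N:3][N:6](C)[CH2:8]1`, an ester group sits on C7 and a methyl group on N6. Between these two atoms stands N3, joined to C7 by a triple bond and to N6 by a single bond. N3 carries a formal positive charge and N6 a formal negative charge. C7 bears no hydrogen; its one substituent is the ester group, attached through the carbonyl carbon.

The partner is allene, three carbons in a row joined by two double bonds. C9 is the central carbon and bears no hydrogen. C8 is a methylene end, and the other end, which carries no label, is a methylene as well.

As drawn, from left to right, this step is a 1,3-dipolar cycloaddition of a nitrile imine to an alkene.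

Which atoms of the allene take part? C9 and C8 do, through the double bond between them. The double bond from C9 to the unlabelled methylene end stands on both sides of the arrow.

Which bonds change? Two bonds form: C7-C9 and N6-C8. C9-C8 drops to a single bond. C7-N3 is a triple bond on the left and a double bond on the right. N6-N3 is drawn as a single bond on both sides.

How do the reacting atoms stand at the saddle point? C7, N3, N6, C8 and C9 form a ring of five atoms there.

What is new in the product? It is a neutral five-membered ring of three carbons and two adjacent nitrogens. C9 now bears a double bond to a methylene group outside this ring, and the formal charges of N3 and N6 are gone.

Counted from the separated molecules; in this class two molecules meet at the saddle point; all at B3LYP-D3(BJ)/def2-SVP in the gas phase, the geometries and harmonic frequencies too. Vibrations keep half a quantum each even at absolute zero: the zero-point energy; its change on the way to the saddle point goes into the barrier. In electronic energy 6.1 kcal/mol, with zero-point energy 7.5 kcal/mol: this reaction's correction comes to +1.4 kcal/mol. 176 reactions counted for the class: a median correction of +1.4 kcal/mol, four in five between +0.8 kcal/mol and +1.6 kcal/mol. For a further reaction of the class: its electronic barrier plus 1.4 kcal/mol, margin 0.6 kcal/mol: enough in at least four of five counted reactions. 6.1 kcal/mol plus 1.4 kcal/mol makes 7.5 kcal/mol; computed: 7.5 kcal/mol; the gap, 0.0 kcal/mol, lies inside the margin.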